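The question is how high the barrier of the step below stands and what its transition state looks like. What the forecaster could see were the two structures, the bonds that change, the level and the medium; it could see no number of the calculation.

The reaction as drawn is `CC(=O)OC[C:7](=[O:8])[CH2:2][SiH:9](C)C>>CC(=O)OC[C:7]([O:8][SiH:9](C)C)=[CH2:2]`. As drawn, from left to right, this step is a 1,3-shift of a silyl group from carbon to oxygen.

In the reactant, Si9 carries one hydrogen and two methyl groups and is bonded to C2. C2 is a methylene group between Si9 and C7. C7 is a carbonyl carbon with O8 as its oxygen and an acetoxymethyl group as its other substituent. In the product, Si9 is bonded to O8, and C2 is a methylene end doubly bonded to C7. Si9-O8 forms and Si9-C2 breaks, while C7-O8 drops to a single bond and C2-C7 rises to a double bond.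

The forecaster pictured a cyclic arrangement with silicon bonded at once to C2 and O8. The forecaster expected the main cost to lie in that tight cyclic geometry. The small hydrogen on silicon should make this arrangement easier to reach. The forecaster thought the acetoxymethyl group on C7 should have only a mild effect on the barrier. The forecaster reasoned that trading a silicon-carbon bond for a silicon-oxygen bond should make the step exothermic. The forecaster inferred that such a step should have its transition state around the middle of the path. The forecaster expected Si9-C2 to be stretched beyond its normal length at that point. Si9-O8 should be formed to a considerable degree and should still be longer than in the product. The forecaster concluded with one figure for the barrier and one for each of these two lengths.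

Start with the bond that breaks. The calculation has Si9-C2 at 1.94 Å at the reactant end of the path, and the optimised structure has Si9-C2 at 2.28 Å at the transition state. The forecast of 2.35 Å for Si9-C2 came out 0.07 Å too long, which counts as a hit.

The new bond comes next. Its computed distance is Si9-O8 at 1.99 Å, on the way to Si9-O8 at 1.70 Å at the product end of the path. The blind forecast of 2.05 Å for Si9-O8 at the transition state came out 0.06 Å too long, which counts as a hit.

How far have the bonds come? By bond order is meant the Wiberg bond order in the IAO basis, by charge the IAO charge, at B3LYP-D3(BJ)/def2-SVP. The two bonds to silicon appear as Si9-O8 with a bond order of 0.40 at the transition state and Si9-C2 with a bond order of 0.37. The two bonds around C7 appear as C2-C7 with a bond order of 1.38 and C7-O8 with a bond order of 1.38. Si9-O8 has made 52% of its change in bond order, and Si9-C2 has made 56% of its change in bond order. On average the two forming and breaking bonds stand at 54% of their change in bond order. The blind forecast that the transition state would be central holds: the saddle point is central. The path runs in one stage.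

The charges come in pairs. One pair is Si9 with a charge of 0.97 e at the reactant end of the path and Si9 with a charge of 1.07 e at the transition state. The next pair is C2 with a charge of -0.58 e at the reactant end of the path and C2 with a charge of -0.53 e at the transition state. The remaining pair is O8 with a charge of -0.42 e at the reactant end of the path and O8 with a charge of -0.51 e at the transition state.

The energies remain. What follows is electronic energy at PBE0-D3(BJ)/def2-SVP on geometries from B3LYP-D3(BJ)/def2-SVP in the gas phase wherever nothing else is named, with each barrier counted from the reactant at its lowest located minimum. For the overall step the calculation has a reaction energy in electronic energy between the separate, relaxed molecules of the two sides at PBE0-D3(BJ)/def2-SVP//B3LYP-D3(BJ)/def2-SVP in the gas phase that comes to -2.4 kcal/mol. The climb comes out as a 35.5 kcal/mol barrier in electronic energy above the reactant at its lowest located minimum at PBE0-D3(BJ)/def2-SVP//B3LYP-D3(BJ)/def2-SVP in the gas phase. The blind forecast of 31.0 kcal/mol for the barrier in electronic energy above the reactant at its lowest located minimum at PBE0-D3(BJ)/def2-SVP//B3LYP-D3(BJ)/def2-SVP in the gas phase came out 4.5 kcal/mol too low.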